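In `COC(OC)[C:4]([C:7](C)=[CH2:5])=[N+:1]=[N-:3]>>COC(OC)[C:4]1=[C:7](C)[CH2:5][N:3]=[N:1]1`, C4 carries a dimethoxymethyl group and is double-bonded to N1, which is double-bonded in turn to the terminal N3. C7, the neighbour of C4, carries a methyl group and is double-bonded to C5, a methylene end. The left side is an open chain with these two units joined through the C7-C4 single bond.

As drawn, from left to right, this step is a 1,5-electrocyclisation of a vinyldiazo compound to a 3H-pyrazole.

Which atoms does the new bond join? C5-N3 forms, between the methylene end and the terminal nitrogen. The right side, `COC(OC)[C:4]1=[C:7](C)[CH2:5][N:3]=[N:1]1`, is a ring of five atoms: C4, C7, C5, N3 and N1.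

Which bonds are gone, and which change their drawn order? No bond is gone. C5-C7 drops to a single bond, and C7-C4 rises to a double bond. The link between C4 and its nitrogen neighbour is drawn double on the left side and single on the right.

Where do the formal charges stand? On the left side, N1 bears a positive charge and N3 a negative one. On the right side, both nitrogens are neutral.

A reaction energy is the difference between the reactant and the product, each at its lowest located minimum; the two levels differ in how the energy is computed, not in the structures: the geometries are those of B3LYP-D3(BJ)/def2-SVP; electronic energies in the gas phase are used throughout. From M06-2X/def2-TZVP to ωB97M-V/def2-TZVP this step's reaction energy goes from -9.2 kcal/mol to -13.0 kcal/mol: the reaction energy shifts by -3.8 kcal/mol. In this class, with 97 steps counted, shifts run from -4.5 kcal/mol to -3.5 kcal/mol in eight cases of ten, with a median of -3.8 kcal/mol; this step is among those counted and lies inside that span. With a further step of this class in hand, the estimate of the reaction energy at ωB97M-V/def2-TZVP is the value at M06-2X/def2-TZVP less 3.8 kcal/mol, allowing 0.7 kcal/mol (how far that span reaches from its median); what the margin covers is the shift's spread among the counted steps, not the error of either level. On this step -9.2 kcal/mol less 3.8 kcal/mol gives -13.0 kcal/mol, which is the value computed at ωB97M-V/def2-TZVP to the tenth.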